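Take the drawing as it stands: `c1cccc(OCC(=O)N[C@@H]2C(N3C(=C(CS[C@@H]32)[CH:5]=[CH2:9])C(=O)O)=O)c1.C1C([C:4]#[N+:2][O-:1])CCCC1>>C1(CCCCC1)[C:4]1[CH2:9][C@H:5]([O:1][N:2]=1)C1CS[C@H]2N(C=1C(O)=O)C(=O)[C@H]2NC(COc1ccccc1)=O`. Read left to right, the step is a cycloaddition of a nitrile oxide to a terminal alkene. C9 is a terminal methylene and carries no group of its own. C5 carries one hydrogen and is joined to a carbon of the sulfur-bearing ring. That ring carbon is double-bonded to the carbon that bears the carboxylic acid group. On the other partner, C4 carries the cyclohexyl group and is triply bonded to N2. N2 bears a formal positive charge, and O1, bonded to N2, bears a formal negative charge.

What has to change? C9-C4 forms and C5-O1 forms, so a ring closes through C5, C9, C4, N2 and O1. C9-C5 becomes a single bond, and C4-N2 drops to a double bond. A sceptic wants to know four things: how close the new partners stand at the transition state, what bonding those distances carry, which way charge has moved, and how high the step is. The structures and energies come from OrbMol v2 (a neural network potential). The potential approximates ωB97M-V/def2-TZVPD. Energies and geometries both include a correction from a small network taught on related steps at the potential's target DFT level.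

The distances come first. The transition state has 2.13 Å for C9-C4 and 2.32 Å for C5-O1. For comparison, the product shows C9-C4 of length 1.51 Å at the product end and a C5-O1 distance of 1.43 Å at the product end.

What bonding do the transition-state distances carry? Here charges and Wiberg bond orders were computed with GFN2-xTB. The two new contacts show a bond order of 0.29 for C9-C4 in the transition state and a bond order of 0.16 for C5-O1. And what remains of the multiple bonding in the reactants? The same structure has a bond order of 1.60 for C9-C5 at the saddle, a bond order of 2.09 for C4-N2 and a bond order of 1.39 for N2-O1.

In which direction has charge moved between the partners? The cyclohexyl nitrile oxide has given up electron density at the saddle point, and the substrate has taken up electron density at the saddle point.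

How high is the step, and where does it finish? The measure is gas-phase electronic energy, from the partners' complex. The computation shows a barrier that comes to 20.3 kcal/mol. Next comes a -39.2 kcal/mol reaction energy, from start to end of the path. One arrangement and conformer of the partners was followed, and a lower one may exist.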